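Question: for the ring contraction `C[c:7]1o[cH:9][cH:1][c:5]1N>>C[C@@:7]12O[C@@H:9]1[CH:1]=[C:5]2N`, how high is the barrier, how long is the forming bond at the saddle point, and where along the path does the saddle point lie?

The forecaster thought at once of a five-membered ring that would have to give up its cyclic pi stabilization. The structures show what has to happen. In `C[c:7]1o[cH:9][cH:1][c:5]1N` the ring oxygen is flanked by C7, which bears the methyl group, and by C9, which bears a hydrogen. In `C[C@@:7]12O[C@@H:9]1[CH:1]=[C:5]2N` these two carbons are joined, so C7-C9 forms and no bond is broken as drawn. The new bond closes a three-membered ring of C7, the oxygen and C9. It also leaves a four-membered ring of C7, C9, C1 and C5, with the amino group still on C5.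

The forecaster reasoned that neither the methyl group nor the amino group would change the basic character of the step. It expected the product to lie above the reactant in energy by a wide margin. From that the forecaster concluded that the transition state should look like the product, with the new bond largely made. The forecaster argued that the C7-C9 distance at the saddle point should therefore lie beyond the midpoint between its reactant and product values, on the product side. For the barrier, the forecaster reasoned that the climb would have to pay for the lost stabilization of the ring and for the greater part of the cost of building two small rings. It expected only limited repayment from the partly made bond, and it guessed the barrier on that basis.

Now the calculation, beginning with geometry. The calculation locates a saddle point with a single imaginary frequency of 681i cm-1, and along the path the bonds change in one stage. At that point it gives C7-C9 measuring 1.80 Å at the transition state. The end of the journey for this bond is C7-C9 measuring 1.46 Å at the product end of the path.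

How far the bonding has come is a separate question from the distance. A word on terms: by bond order is meant the Wiberg bond order in the IAO basis, by charge the IAO charge, at B3LYP-D3(BJ)/def2-SVP. The calculation gives C7-C9 with a bond order of 0.39 at the transition state, and C7-C9 has covered 32% of the way to its product bond order. The other three carbon-carbon bonds of the ring appear as C7-C5 with a bond order of 1.20, C5-C1 with a bond order of 1.10 and C9-C1 with a bond order of 1.16. The charges on the two carbons that join can be read at both places. The calculation puts 0.10 e on C7 at the reactant end of the path and 0.02 e on C9. At the saddle point it finds 0.03 e on C7 at the transition state and 0.25 e on C9.

Next the energies, for which a convention is needed: energies are given in electronic energy at ωB97M-V/def2-TZVP//B3LYP-D3(BJ)/def2-SVP in the gas phase, unless something else is named, and a barrier is counted from the minimum at the reactant end of the path. For the step as a whole the calculation gives a reaction energy of 56.0 kcal/mol in electronic energy between the minima at the two ends of the path at ωB97M-V/def2-TZVP//B3LYP-D3(BJ)/def2-SVP in the gas phase. For the climb itself, three functionals were applied, and on this one geometry the barrier in electronic energy above the minimum at the reactant end of the path in the gas phase comes to 100.7 kcal/mol at B3LYP-D3(BJ)/def2-SVP, 95.8 kcal/mol at M06-2X/def2-TZVP and 96.6 kcal/mol at ωB97M-V/def2-TZVP.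

What remains is to hold the three guesses against these results, one at a time. On the length of the forming bond: the blind forecast of 1.90 Å for C7-C9 at the transition state came out 0.10 Å too long, which counts as a hit. On the place of the saddle point along the path: the blind forecast that the transition state would be late does not hold: the saddle point is early. On the height of the climb: the blind forecast of 65.0 kcal/mol for the barrier in electronic energy above the minimum at the reactant end of the path at ωB97M-V/def2-TZVP//B3LYP-D3(BJ)/def2-SVP in the gas phase came out 31.6 kcal/mol too low.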